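`C[N:6]=[C:1]=Nc1ccc(C#N)cc1.[O:8]=[CH:7][OH:9]`

The carbodiimide carbon, C1, carries two nitrogens. N6 bears a methyl group, and the other nitrogen bears a benzene ring with a cyano group at the opposite ring position. The acid is the smallest of its kind: C7 carries a hydrogen, the carbonyl oxygen O8 and the hydroxyl oxygen O9, which holds H9. The drawn reaction is `C[N:6]=[C:1]=Nc1ccc(C#N)cc1.[O:8]=[CH:7][OH:9]>>C[NH:6]/[C:1](=N/c1ccc(C#N)cc1)[O:8][CH:7]=[O:9]`. As drawn, from left to right, this step is an addition of a carboxylic acid to a carbodiimide over a ring of six, giving the O-acylisourea.

Reading across the arrow, the N6-H9 bond and the C1-O8 bond form, and the O9-H9 bond breaks. C7-O9 rises to a double bond. O8-C7 drops to a single bond, and so does N6-C1. A chemist reading this step wants a barrier, but which one? Which kind of energy goes into it, and from what starting point is it counted?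

Unless something else is named, barriers are counted from the separated molecules and given in electronic energy, in the gas phase, at ωB97M-V/def2-TZVP//B3LYP-D3(BJ)/def2-SVP. On that footing the step has a 9.0 kcal/mol barrier in electronic energy above the separated molecules at ωB97M-V/def2-TZVP//B3LYP-D3(BJ)/def2-SVP in the gas phase.

What happens as the bare electronic energy is dressed up, one term at a time? The zero-point term comes in first, and the calculation arrives at a 7.9 kcal/mol barrier in electronic energy with zero-point energy above the separated molecules at ωB97M-V/def2-TZVP//B3LYP-D3(BJ)/def2-SVP in the gas phase. Enthalpy is the next kind, with a 7.3 kcal/mol barrier in enthalpy above the separated molecules at ωB97M-V/def2-TZVP//B3LYP-D3(BJ)/def2-SVP in the gas phase. Free energy comes after that, and here the step stands at a 19.6 kcal/mol barrier in free energy (harmonic, 1 atm) above the separated molecules at ωB97M-V/def2-TZVP//B3LYP-D3(BJ)/def2-SVP in the gas phase. Seen as a shift, at B3LYP-D3(BJ)/def2-SVP in the gas phase, free energy (harmonic, 1 atm) in place of electronic energy raises the barrier, counted from the separated molecules, by 10.6 kcal/mol.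

The soft vibrations get a treatment of their own. The treatment of low modes after Grimme gives each vibration an entropy between that of a harmonic oscillator and that of a free rotor, closer to the rotor the softer the vibration, while zero-point energy and enthalpy stay harmonic. With this treatment the step comes to a 20.4 kcal/mol barrier in free energy (low modes after Grimme, 1 atm) above the separated molecules at ωB97M-V/def2-TZVP//B3LYP-D3(BJ)/def2-SVP in the gas phase.

The standard state remains. With harmonic modes the step has a 17.8 kcal/mol barrier in free energy (harmonic, 1 M) above the separated molecules at ωB97M-V/def2-TZVP//B3LYP-D3(BJ)/def2-SVP in the gas phase. With the Grimme treatment it has an 18.5 kcal/mol barrier in free energy (low modes after Grimme, 1 M) above the separated molecules at ωB97M-V/def2-TZVP//B3LYP-D3(BJ)/def2-SVP in the gas phase.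

Every barrier up to here starts from the two molecules apart. What if they have already come together? The complex they form is a second zero, and the climb from there comes out as an 18.0 kcal/mol barrier in electronic energy above the complex of the two partners at ωB97M-V/def2-TZVP//B3LYP-D3(BJ)/def2-SVP in the gas phase. For the last kind of free energy above, the same start gives a 16.4 kcal/mol barrier in free energy (low modes after Grimme, 1 M) above the complex of the two partners at ωB97M-V/def2-TZVP//B3LYP-D3(BJ)/def2-SVP in the gas phase. How far apart do the two zeros lie? Counted from the complex of the two partners the barrier in electronic energy at B3LYP-D3(BJ)/def2-SVP in the gas phase is 13.0 kcal/mol higher than counted from the separated molecules. Keep basis-set superposition in mind: with a double-zeta basis, partners that sit close use each other's basis functions, so the complex and the saddle point both come out a few kcal/mol too low relative to the separated molecules.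

Where does the step lead? The path has a reaction energy that comes to -8.1 kcal/mol in electronic energy between the minima at the two ends of the path at B3LYP-D3(BJ)/def2-SVP in the gas phase. It also has a reaction energy that comes to -10.1 kcal/mol in electronic energy between the minima at the two ends of the path at ωB97M-V/def2-TZVP//B3LYP-D3(BJ)/def2-SVP in the gas phase.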